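`Cl/[CH:8]=[CH:6]/[CH:3]=[CH2:1].C[N:5]=[O:4]>>C[N:5]1[C@H:8](Cl)[CH:6]=[CH:3][CH2:1][O:4]1`

`[CH2:8]=[CH:6][CH:3]=[CH2:1].C[N:5]=[O:4]>>C[N:5]1[CH2:8][CH:6]=[CH:3][CH2:1][O:4]1`

The pair shown is made of two reactions of a single class: from left to right as drawn, a hetero-Diels-Alder reaction of a diene with a heterodienophile each time.

Both reactions use the same nitrosomethane as partner and join it to a four-carbon diene. The left-hand side of each holds two separate molecules: the diene, with its chain C1, C3, C6 and C8, and nitrosomethane, with its N5-O4 double bond. The right-hand side of each holds one molecule, a six-membered ring of N5, O4, C1, C3, C6 and C8. That ring has two new single bonds, C8-N5 and C1-O4. The N5-O4 bond drops to a single bond, and so do C8-C6 and C3-C1, while C6-C3 rises to a double bond. The one group that is changed stands on C8: the chloro member carries a chlorine atom there, the hydrogen member a hydrogen atom. On both sides of each reaction, this group sits directly on C8, one of the atoms whose bonds change.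

Reaction energies are ranked with their signs, the more negative being the lower, and not ranked at 1.0 kcal/mol or less apart; either member's reaction energy is a difference between the separate, relaxed molecules of the two sides: right-hand side less left-hand side; neither the kind of energy nor the level changes: each number is an electronic reaction energy at B3LYP-D3(BJ)/def2-SVP; reactants and products keep their gas-phase structures, and the solvent model is applied to these in a single-point calculation.

In the gas phase the chloro member shows a reaction energy of -41.0 kcal/mol, the hydrogen member one of -36.1 kcal/mol; the difference comes to 4.9 kcal/mol, and the lower value belongs to the chloro member.

The chloro member's reaction energy in a conductor-like polarizable continuum model of toluene amounts to -40.9 kcal/mol, the hydrogen member's to -35.3 kcal/mol; the two differ by 5.6 kcal/mol, with the chloro member the lower.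

The difference, the hydrogen member's reaction energy less the chloro member's, is what a formal exchange would cost or give: the hydrogen member's reaction forwards together with the chloro member's backwards.

The chloro member's reaction energy shifts by +0.1 kcal/mol between the gas phase and the conductor-like model of toluene; the hydrogen member's shifts by +0.8 kcal/mol; the difference between the two changes by 0.7 kcal/mol, from +4.9 kcal/mol to +5.6 kcal/mol.

For this class the count runs over 479 pairs, which draw on 470 reactions: the median sizes are 1.1 kcal/mol for the shift of a reaction energy and 0.3 kcal/mol for the change of a difference; in eight pairs out of ten the change stays at 0.7 kcal/mol or less; ranking is possible in the gas phase for 337 pairs: in the conductor-like model of toluene the ranking comes out the same in 324, opposite in none, too close to call in 13; this pair was itself counted.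

On a further pair from this class, take the difference in the conductor-like model of toluene to be its value in the gas phase: within 0.7 kcal/mol of that value eight times out of ten; the ranking is kept in 324 of 337 ranked pairs; for a single reaction energy the median shift is 1.1 kcal/mol, two times the difference's 0.3 kcal/mol or more; agreement between the two settings is counted; the accuracy of the continuum model is a separate matter.

The rule, applied to this pair, misses by 0.7 kcal/mol, within the 0.7 kcal/mol allowed; and the chloro member keeps the lower reaction energy from the gas phase to the conductor-like model of toluene.

How often such an estimate holds was counted on some computed cases of the class; for further cases it may hold less often.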